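Question: for the step `CCC(=O)[C:9]1=[CH:5][CH2:4][S:8](=O)(=O)[C@H:6]1C>>CCC(=O)/[C:9]([CH:5]=[CH2:4])=[CH:6]/C.O=[S:8]=O`, where on the path does the transition state lie, how high is the barrier, and how does the energy of the product end compare with that of the reactant end?

At the reactant end of the path stands `CCC(=O)[C:9]1=[CH:5][CH2:4][S:8](=O)(=O)[C@H:6]1C`, with every bond of its ring as drawn. The ring has five members: S8, C4, C5, C9 and C6. S8 carries two oxygen atoms, each by a double bond, and is joined to both C4 and C6. C4 is a methylene carbon. C5 carries one hydrogen and is double-bonded to C9. C9 bears the ketone side chain with its ethyl group, and C6 carries one hydrogen and a methyl group. The drawing marks C6 as a stereocentre.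

As drawn, from left to right, this step is a cheletropic loss of sulfur dioxide from a 3-sulfolene to a diene.

The products are `CCC(=O)/[C:9]([CH:5]=[CH2:4])=[CH:6]/C` and `O=[S:8]=O`. Reading the two sides against each other gives the bond changes. C4-S8 breaks and C6-S8 breaks, so the ring opens at S8, and S8 leaves with its two oxygen atoms. In the carbon chain that remains, C5-C9 drops to a single bond, C4-C5 rises to a double bond and C9-C6 rises to a double bond. The four carbon atoms stay joined in a row, C4 to C5, C5 to C9 and C9 to C6. The ketone side chain stays on C9 and the methyl group stays on C6.

The structures leave open where the transition state comes, how far the bond changes have come there, how high it stands, and how the two ends compare in energy. Unless something else is named, an energy here is an electronic energy at B3LYP-D3(BJ)/def2-SVP in the gas phase, and a barrier is counted from the minimum at the reactant end of the path. The bond orders are of Wiberg's kind, in the IAO basis. The path runs in one stage.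

Where does the transition state lie? The transition state comes at 52% of the stretch of the path in which the bonds change. How far have the bond changes come at it? Judged by how far the bond changes have come at the transition state, 58% on average (under 40% early, over 60% late), the transition state is central; the per cent of the stretch says where it lies on the way, which is another measure.

Around this point the bonds to look at are the two at S8, C4-S8 and C6-S8: 51% into the stretch of the path in which the bonds change, the electronic energy at B3LYP-D3(BJ)/def2-SVP in the gas phase stands at 23.2 kcal/mol above the minimum at the reactant end of the path; C4-S8 is 2.43 Å long (bond order 0.29), C6-S8 is 2.27 Å long (0.36).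

How high is the barrier? The calculation gives a 23.2 kcal/mol barrier in electronic energy above the minimum at the reactant end of the path at B3LYP-D3(BJ)/def2-SVP in the gas phase. Beside it stands a 37.8 kcal/mol barrier in electronic energy above the minimum at the reactant end of the path at ωB97M-V/def2-TZVP//B3LYP-D3(BJ)/def2-SVP in the gas phase.

Then the bonds to look at are C4-S8 and C6-S8 once more: 75% into the stretch of the path in which the bonds change, the electronic energy at B3LYP-D3(BJ)/def2-SVP in the gas phase stands at 18.9 kcal/mol above the minimum at the reactant end of the path; C4-S8 is 2.67 Å long (bond order 0.12), C6-S8 is 2.56 Å long (0.15).

The point at 75% of that stretch is not the path's end: its energy stands 15.8 kcal/mol above the minimum at the product end of the path. The step as a whole has a reaction energy in electronic energy between the minima at the two ends of the path at B3LYP-D3(BJ)/def2-SVP in the gas phase that comes to 3.1 kcal/mol. On the same geometries the more reliable ωB97M-V/def2-TZVP gives this step a reaction energy of +15.8 kcal/mol.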